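Exam question: for the step `O=S(=O)(c1ccccc1)[C:5]([CH:2]=[CH2:6])=[CH2:1].FC[CH:9]=[O:7]>>O=S(=O)(c1ccccc1)[C:5]1=[CH:2][CH2:6][O:7][C@@H:9](CF)[CH2:1]1`, what barrier and what reaction energy does each of five levels of theory give?

At the saddle point the reacting atoms form a ring of six atoms, C1, C5, C2, C6, O7 and C9, and the shape is exo. The phenylsulfonyl group stands on C5 of the diene, and the fluoromethyl group stands on C9 of the aldehyde. C1 and C6 are the two methylene ends of the diene; C9 and O7 are the carbon and the oxygen of the carbonyl group. Two bonds form: C1-C9 forms, and C6-O7 forms. In the drawn structures C5-C2 rises to a double bond, while C1-C5, C2-C6 and C9-O7 each drop to a single bond. The step drawn here, read from left to right, is a hetero-Diels-Alder reaction of a diene with a heterodienophile.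

The saddle point and the minima on both sides were optimised at B3LYP-D3(BJ)/def2-SVP, and every other level here is a single point on those geometries. How far does each of those levels shift the barrier, how high is the barrier at each, and what reaction energy does each return? Here the level is B3LYP-D3(BJ)/def2-SVP in the gas phase, energies are told in electronic energy and a barrier is measured from the separated molecules, save where something else is named.

Take the shifts ahead of the barriers themselves. With B3LYP-D3(BJ)/def2-SVP as the reference, B3LYP/6-31G(d)//B3LYP-D3(BJ)/def2-SVP gives a barrier, counted from the separated molecules, that is 7.5 kcal/mol higher, in electronic energy in the gas phase. Next in line, with B3LYP-D3(BJ)/def2-SVP as the reference, M06-2X/6-311+G(d,p)//B3LYP-D3(BJ)/def2-SVP gives a barrier, counted from the separated molecules, that is 4.3 kcal/mol higher, in electronic energy in the gas phase. Third, with B3LYP-D3(BJ)/def2-SVP as the reference, ωB97X-D/6-311+G(d,p)//B3LYP-D3(BJ)/def2-SVP gives a barrier, counted from the separated molecules, that is 5.4 kcal/mol higher, in electronic energy in the gas phase.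

Turning to the barriers themselves, one set of structures, the saddle point and the minima on both sides as optimised at B3LYP-D3(BJ)/def2-SVP, gives a barrier in electronic energy above the separated molecules in the gas phase of 15.5 kcal/mol at B3LYP-D3(BJ)/def2-SVP, 23.0 kcal/mol at B3LYP/6-31G(d), 19.8 kcal/mol at M06-2X/6-311+G(d,p), 16.5 kcal/mol at PBE0-D3(BJ)/def2-TZVP and 20.9 kcal/mol at ωB97X-D/6-311+G(d,p).

The product carries one ring of six atoms, with O7 in it and the double bond between C5 and C2. What does each level say of the energy of forming it? The optimised structures return a -34.4 kcal/mol reaction energy at B3LYP-D3(BJ)/def2-SVP in the gas phase, in electronic energy, between the separate, relaxed molecules of the two sides. A single point then returns a -29.5 kcal/mol reaction energy at B3LYP/6-31G(d)//B3LYP-D3(BJ)/def2-SVP in the gas phase, in electronic energy, between the separate, relaxed molecules of the two sides. Next comes a -35.8 kcal/mol reaction energy at M06-2X/6-311+G(d,p)//B3LYP-D3(BJ)/def2-SVP in the gas phase, in electronic energy, between the separate, relaxed molecules of the two sides. After it stands a -38.0 kcal/mol reaction energy at PBE0-D3(BJ)/def2-TZVP//B3LYP-D3(BJ)/def2-SVP in the gas phase, in electronic energy, between the separate, relaxed molecules of the two sides. The last of the five is a -34.4 kcal/mol reaction energy at ωB97X-D/6-311+G(d,p)//B3LYP-D3(BJ)/def2-SVP in the gas phase, in electronic energy, between the separate, relaxed molecules of the two sides.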